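Start with the drawing and trust nothing else yet: `[CH3:5][OH:3].C[C@H](Oc1ccccc1)[CH:9]=[O:1]>>[CH2:5]=[O:3].C[C@H](Oc1ccccc1)[CH2:9][OH:1]`. On the left, `[CH3:5][OH:3]` has C5 bearing O3 and H5, with H3 on O3 and two further hydrogens on C5. Also on the left, `C[C@@H]([CH:9]=[O:1])Oc1ccccc1` has O1 doubly bonded to C9. C9 bears one hydrogen and one carbon neighbour, and that neighbour carries a methyl group, a phenoxy group and a hydrogen. Which bonds must change? H5-C9 and H3-O1 form, and H5-C5 and O3-H3 break. C5-O3 rises to a double bond and C9-O1 drops to a single bond.

As drawn, from left to right, this step is an uncatalysed transfer of two hydrogens from an alcohol to a carbonyl group.

What might one expect from these structures alone? The forecaster reasoned that H5-C5 would have to stretch before C9 could accept H5. It reasoned that the motion of H3 could not lower that cost much, and it expected the stretch to fix the barrier. The forecaster thought H3 the more mobile hydrogen, and it expected O3-H3 to change before H5-C9. It argued that charge building up on O3 would then drive H5 over to C9. The path should then run in two stages, with the proton shift leading and the hydride shift following. The forecaster judged the exchange uphill, since the new carbonyl group at C5 would have no alkyl groups to stabilise it. It expected that to push the transition state late.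

Now the calculation has its say. The setting, unless another is named: electronic energy, B3LYP-D3(BJ)/def2-SVP, the gas phase, with a barrier measured from the complex of the two partners. Bond orders are Wiberg bond orders in the IAO basis.

Take H5 and H3: how far do they stand from C9 and O1? Once 4% of the stretch of the path in which the bonds change lies behind, the electronic energy at B3LYP-D3(BJ)/def2-SVP in the gas phase has come to 8.1 kcal/mol above the complex of the two partners; H5-C9 measures 1.92 Å (bond order 0.05), H3-O1 measures 1.68 Å (0.09), H5-C5 measures 1.11 Å (0.90), O3-H3 measures 0.98 Å (0.78).

Where does the transition state lie? The transition state comes at 51% of the stretch of the path in which the bonds change. At that saddle, does any of the four bonds stand apart? At the transition state, H5-C9, H3-O1, H5-C5 and O3-H3 are about equally far along. The blind forecast that the transition state would be late does not hold: at the transition state the four forming and breaking bonds stand, on average, at 51% of their change in bond order; under 40% counts as early and over 60% as late, so it is central; the per cent of the stretch measures something else, the place on the way.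

Do H3-O1 and H5-C9 change one after the other? Along the path H3-O1 and H5-C9 change together. The blind forecast that O3-H3 would change before H5-C9 along the path stays open: the calculation does not settle it. What of the shape of the path? The forecast that the path would run in two stages does not hold: the path runs in one stage.

How high is the saddle? The computed climb is a 33.4 kcal/mol barrier above the complex of the two partners, in electronic energy at ωB97M-V/def2-TZVP//B3LYP-D3(BJ)/def2-SVP in the gas phase. Beside it, the calculation has a 28.5 kcal/mol barrier above the complex of the two partners, in electronic energy at B3LYP-D3(BJ)/def2-SVP in the gas phase. The blind forecast of 37.0 kcal/mol for the barrier in electronic energy above the complex of the two partners at B3LYP-D3(BJ)/def2-SVP in the gas phase turned out 8.5 kcal/mol too high.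

Past the saddle, do H5 and H3 really sit on C9 and O1? Once 74% of the stretch of the path in which the bonds change lies behind, the electronic energy at B3LYP-D3(BJ)/def2-SVP in the gas phase has come to 17.5 kcal/mol above the complex of the two partners; H5-C9 measures 1.12 Å (bond order 0.81), H3-O1 measures 0.99 Å (0.72), H5-C5 measures 1.68 Å (0.12), O3-H3 measures 1.51 Å (0.15). At 74% of that stretch the path is not yet at its end: the energy there lies 13.4 kcal/mol above the minimum at the product end of the path. The calculation gives a reaction energy of 4.1 kcal/mol between the minima at the two ends of the path, in electronic energy at B3LYP-D3(BJ)/def2-SVP in the gas phase.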